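Question: how does the carboxyl group of `C[CH:1]([C-:2]=[NH2+:5])[C:6](=O)O` pass from C1 to C2 to give `C/C=C(/N)C(=O)O`, how high is the barrier, and what does the transition state look like?

The forecaster reasoned that this is a shift of the carboxyl group between two neighbouring carbon atoms. The forecaster pictured C2 as a carbanion held in check by the positively charged nitrogen next to it. It reasoned that such a carbanion could attack the carbonyl carbon C6 on the adjacent atom, so that the group would travel through a bridged arrangement. In the forecaster's view C6 would be bonded in part to both carbons there, and the carbonyl oxygen would take up part of the negative charge. The forecaster argued that the driving force should be large, since a charge-separated species would collapse into a neutral, conjugated one. The forecaster concluded that the transition state should therefore come early. It expected the old bond from C6 to be stretched only a little at that point, and it expected the new bond from C6 to be still long. On the barrier, the forecaster thought that the stabilised carbanion and the accepting carbonyl group should keep the climb moderate. It reasoned that the cost of bridging and the loss of conjugation in the starting species would keep the climb away from zero.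

Now the structures as drawn, with labels: `C[CH:1]([C-:2]=[NH2+:5])[C:6](=O)O>>C/[CH:1]=[C:2](\[C:6](=O)O)[NH2:5]`. C1 carries a methyl group, a hydrogen atom, C2 and the carboxyl carbon C6. C2 bears the formal negative charge and is doubly bonded to N5, which bears the formal positive charge. In the product the carboxyl group stands on C2. So C6-C2 forms and C6-C1 breaks. C2-N5 drops to a single bond and C2-C1 rises to a double bond. The three reacting carbon atoms C1, C2 and C6 make up a three-membered ring at the transition state.

The geometry comes next. The calculation starts from C6-C1 measuring 1.51 Å at the reactant end of the path and ends with C6-C2 measuring 1.50 Å at the product end of the path. At the saddle point the calculation gives 1.69 Å for C6-C2 and 1.73 Å for C6-C1 at the transition state. The motion across it has a single imaginary frequency of 529i cm-1.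

How far have the bonds changed there? A convention is needed for this: bond orders are Wiberg bond orders in the IAO basis and charges are IAO charges, at B3LYP-D3(BJ)/def2-SVP. The calculation gives a C6-C2 bond order of 0.63 at the transition state and a C6-C1 bond order of 0.58. Around them it gives a C2-N5 bond order of 1.42 and a C2-C1 bond order of 1.24. In terms of progress, C6-C2 has covered 61% of the way to its product bond order, and C6-C1 has covered 41% of the way to its product bond order. By the calculation, the two forming and breaking bonds have made 51% of their change in bond order on average. As for the course of the changes, along the path the bonds change in one stage.

The charges speak to the picture of a carbanion. For the attacking carbon the calculation gives a charge of -0.15 e on C2 at the reactant end of the path and a charge of -0.05 e on C2 at the transition state. For the migrating carbon it gives a charge of 0.51 e on C6 at the reactant end of the path and a charge of 0.49 e on C6 at the transition state.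

The energies remain, and they too need a convention: unless something else is named, an energy here is an electronic energy at ωB97M-V/def2-TZVP on geometries from B3LYP-D3(BJ)/def2-SVP in the gas phase, and a barrier is counted from the minimum at the reactant end of the path. According to the calculation, the same saddle point gives a barrier in electronic energy above the minimum at the reactant end of the path in the gas phase of 29.1 kcal/mol at B3LYP-D3(BJ)/def2-SVP, 30.1 kcal/mol at M06-2X/def2-TZVP and 32.0 kcal/mol at ωB97M-V/def2-TZVP. For the whole step the calculation gives a reaction energy of -29.4 kcal/mol in electronic energy between the minima at the two ends of the path at ωB97M-V/def2-TZVP//B3LYP-D3(BJ)/def2-SVP in the gas phase.

The verdicts follow, item by item. On the height of the climb: the blind forecast of 22.0 kcal/mol for the barrier in electronic energy above the minimum at the reactant end of the path at ωB97M-V/def2-TZVP//B3LYP-D3(BJ)/def2-SVP in the gas phase came out 10.0 kcal/mol too low. On the place of the saddle point along the path: the blind forecast that the transition state would be early does not hold: the transition state is central. On the new bond: the blind forecast of 2.10 Å for C6-C2 at the transition state came out 0.41 Å too long. On the old bond: the forecast of 1.85 Å for C6-C1 came out 0.12 Å too long, which counts as a hit.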